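The problem as it is set: glycerol, `OCC(O)CO`, is drawn breaking into three product molecules in the step `OC[CH:7]([OH:9])[CH2:5][OH:3]>>OC[CH:7]=[O:9].[H][H].[O:3]=[CH2:5]`. How high is the barrier, and what is the reaction energy? The convention of the answer is fixed as follows. Bond orders (Wiberg, IAO basis) and IAO charges are ours, at B3LYP-D3(BJ)/def2-SVP on the geometries of the data set of Grambow, Pattanaik and Green, as is any energy named at that level. The saddle point and the energies at B97-D3/def2-mSVP are that set's own: enthalpies in the gas phase, each side as the set optimised it, the molecules of a side together as one complex. The set checked that the motion of the imaginary mode fits the bonds that change, and it reports no path followed down from the saddle point.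

What has to be known at the start is which bonds change. The drawn structures say that O3-H3 breaks, O9-H9 breaks and C5-C7 breaks, while H3-H9 forms. O3-C5 rises to a double bond, and C7-O9 rises to a double bond. The reacting atoms H9, O9, C7, C5, O3 and H3 close a ring of six atoms at the transition state.

What would a solver say without a computer? The forecaster reasoned that three strong bonds are given up while the gain from the new bond between the hydrogens and from the two carbonyl groups should come late. It reasoned that the two hydroxyl hydrogens would have to be pulled toward each other, and it expected this to add to the cost. The forecaster thought that the hydroxymethyl group on C7 would help the developing carbonyl there, so it expected O9-H9 to be stretched somewhat beyond O3-H3. Both bonds to hydrogen should be stretched but not broken.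

How high is the barrier, then? The calculation gives a barrier above the reactant that comes to 65.0 kcal/mol. On that height, the blind forecast of 72.0 kcal/mol for the barrier lies 7.0 kcal/mol over the calculated value.

How long are the two bonds to hydrogen at the saddle point? The optimised structure has O3-H3 measuring 1.39 Å at the transition state and O9-H9 measuring 1.39 Å. The forecast of 1.38 Å for O3-H3 is 0.01 Å shorter than the calculated value and counts as a hit. For the other hydroxyl group, the forecast of 1.42 Å for O9-H9 is 0.03 Å longer than the calculated value and counts as a hit. In bond order, at the transition state, O3-H3 and O9-H9 are about equally far along.

What of the carbon-carbon bond and the new bond between the hydrogens? Computed there are C5-C7 measuring 2.08 Å at the transition state and H3-H9 measuring 0.89 Å. Over the four bonds, on average the four forming and breaking bonds stand at 57% of their change in bond order, and the saddle point is central.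

Is the stationary point a saddle point at all? It shows a single imaginary frequency of 1314i cm-1.

What remains is the balance between the two sides. The step comes with a 19.5 kcal/mol reaction energy. The way back has a reverse barrier above the products' complex that comes to 45.5 kcal/mol.

Answer: a barrier of 65.0 kcal/mol above the reactant at B97-D3/def2-mSVP; a reaction energy of 19.5 kcal/mol at B97-D3/def2-mSVP.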